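`[CH:6]#[N+:8][S-:9].C[C:4](C)=[CH:1]C=O>>C[C:4]1(C)[CH:6]=[N:8][S:9][C@@H:1]1C=O`

`[CH:6]#[N+:8][S-:9].CN(C)C(=O)[CH:1]=[C:4](C)C>>CN(C)C(=O)[C@@H:1]1[S:9][N:8]=[CH:6][C:4]1(C)C`

Read from left to right, both reactions drawn here are of one class: each is a 1,3-dipolar cycloaddition of a nitrile sulfide to an alkene.

Both reactions start from one and the same partner, the nitrile sulfide, a chain of three atoms in which C6 carries one hydrogen and a triple bond to N8, and N8 carries the formal positive charge and is bonded to S9, which carries the formal negative charge. Both alkenes share a core as well: C4 bears two methyl groups and a double bond to C1, and C1 bears one hydrogen. In both reactions two new bonds form, C6-C4 and S9-C1, and no bond breaks. C4-C1 drops to a single bond, and C6-N8 drops to a double bond. The one group that is changed sits on C1, an atom that gains a bond: the formyl member has a formyl group there, with a hydrogen on its carbonyl carbon, and the dimethylcarbamoyl member has a dimethylcarbamoyl group, with a nitrogen bearing two methyl groups in that position. Each product is a five-membered ring of C1, C4, C6, N8 and S9. The two methyl groups stay on C4, and the changed group stays on C1, now beside the ring sulfur.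

The numbers compared are electronic energies in the gas phase; the geometries come from B3LYP-D3(BJ)/def2-SVP for both levels; a gap is called only where it is larger than 1.0 kcal/mol; the two barriers have the same kind of zero: the separated molecules. For the formyl member the barrier at B3LYP/def2-SVP is 12.4 kcal/mol, for the dimethylcarbamoyl member it is 14.1 kcal/mol, a gap of 1.7 kcal/mol with the formyl member as the lower. At B3LYP-D3(BJ)/def2-SVP the barrier is 4.2 kcal/mol for the formyl member and 4.6 kcal/mol for the dimethylcarbamoyl member: 0.4 kcal/mol apart, and so too close to call. The change from B3LYP/def2-SVP to B3LYP-D3(BJ)/def2-SVP moves the formyl member's barrier by -8.2 kcal/mol and the dimethylcarbamoyl member's by -9.5 kcal/mol; with its sign, as the dimethylcarbamoyl member's barrier less the formyl member's, the gap reads +1.7 kcal/mol and then +0.4 kcal/mol: a move of 1.3 kcal/mol. With 522 pairs of 364 reactions of this class counted, a single barrier moves by a median of 9.3 kcal/mol, the gap of a pair by a median of 0.6 kcal/mol, signs left aside; eight of ten gaps stay within 1.8 kcal/mol; where the gap is called at B3LYP/def2-SVP, in 317 pairs, the order holds at B3LYP-D3(BJ)/def2-SVP in 227, turns in 8 and is too close to call in 82; this pair is among those counted. If a further pair of this class is in question, carry the gap over from B3LYP/def2-SVP to B3LYP-D3(BJ)/def2-SVP unchanged and allow 1.8 kcal/mol, which covers eight cases of ten; the barriers themselves move at least twice as far: 9.3 kcal/mol in the median against 0.6 kcal/mol; these numbers leave aside how near either level comes to the truth. With 1.3 kcal/mol, the move of this pair's gap lies within the allowance of 1.8 kcal/mol; the formyl member has the lower barrier at B3LYP/def2-SVP; at B3LYP-D3(BJ)/def2-SVP the two are too close to call.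

How often such an estimate holds was counted on some computed cases of the class; for further cases it may hold less often.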